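Seeing the epoxide `CC(C)[C@H]1O[C@H]1C` and the cyclopropyl alcohol `C[C@H](O)[C@@H]1C[C@H]1C` side by side, the forecaster thought at once of a cramped hydrogen shift. The labelled reaction is `CC([CH3:2])[C@@H:7]1[C@H](C)[O:9]1>>C[C@H]([OH:9])[C@H:7]1[C@H](C)[CH2:2]1`. Read off the drawing, the job is this. H2 sits on the methyl carbon C2 of the isopropyl group, and the C2-H2 bond breaks. The epoxide bond C7-O9 breaks as well. H2 ends up on the oxygen, where O9-H2 forms, and C2-C7 forms to close a three-membered carbon ring. One small ring opens and another one closes in the same step. At the transition state the reacting atoms form a ring of four atoms.

The forecaster reasoned that so tight a cycle should be an unfavourable arrangement for moving a hydrogen. It argued that the methyl hydrogen would get no help from any neighbouring group. It thought that the alkyl groups around C7 would do little for any positive character arising there as the oxygen leaves. The forecaster concluded that the barrier should be very high. It judged that the driving force would be moderate, and it inferred that the transition state should lie midway between the two ends. The forecaster pictured the two carbons still apart at that point, since they would have to swing toward each other. It expected the carbon-oxygen bond to be considerably stretched, so that the hydrogen could reach the oxygen.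

Now to the optimised saddle point, taking the geometry bond by bond. The new carbon-carbon contact comes out with C2-C7 measuring 1.95 Å at the transition state, on its way to C2-C7 measuring 1.51 Å at the product end of the path. The blind forecast of 2.10 Å for C2-C7 at the transition state was 0.15 Å too long, which counts as a hit. The epoxide bond starts with C7-O9 measuring 1.42 Å at the reactant end of the path, and the saddle point has C7-O9 measuring 2.26 Å at the transition state. For this distance, the forecast of 1.95 Å for C7-O9 was 0.31 Å too short. The hydrogen itself shows C2-H2 measuring 1.18 Å and O9-H2 measuring 1.68 Å.

The next question is how high the saddle point lies. A word on conventions: barriers are counted from the minimum at the reactant end of the path; unless something else is named they are given in electronic energy, in the gas phase, at ωB97M-V/def2-TZVP//B3LYP-D3(BJ)/def2-SVP. The calculation finds a barrier in electronic energy above the minimum at the reactant end of the path at ωB97M-V/def2-TZVP//B3LYP-D3(BJ)/def2-SVP in the gas phase that comes to 70.5 kcal/mol. On the height of the climb, the blind forecast of 68.0 kcal/mol for the barrier in electronic energy above the minimum at the reactant end of the path at ωB97M-V/def2-TZVP//B3LYP-D3(BJ)/def2-SVP in the gas phase was 2.5 kcal/mol too low. The two ends of the path are separated by a reaction energy in electronic energy between the minima at the two ends of the path at ωB97M-V/def2-TZVP//B3LYP-D3(BJ)/def2-SVP in the gas phase that comes to -1.8 kcal/mol.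

What remains is how far each bond has come when the top is reached. For what follows, by bond order is meant the Wiberg bond order in the IAO basis, by charge the IAO charge, at B3LYP-D3(BJ)/def2-SVP. Among the breaking bonds, C7-O9 stands at 74% of its change in bond order at the transition state, whereas C2-H2 stands at 27% of its change in bond order. Among the forming bonds, C2-C7 stands at 33% of its change in bond order, and O9-H2 stands at 19% of its change in bond order. On average the four forming and breaking bonds stand at 38% of their change in bond order. As to where the saddle point sits on the path, the blind forecast that the transition state would be central does not hold: the transition state is early.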